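The bonds to make in `CO/[CH:8]=[CH:3]/[CH:5]=[CH2:7].c1cncc(C[CH:9]=[O:6])c1>>CO[C@H:8]1[CH:3]=[CH:5][CH2:7][C@H:9](Cc2cccnc2)[O:6]1` are C7-C9 and C8-O6. No bond has to be broken outright. C3-C8, C7-C5 and C9-O6 each drop to a single bond, and C5-C3 rises to a double bond. Reading the drawing around, the aldehyde carbon C9 joins the end carbon C7 of `[CH2:7]=[CH:5]/[CH:3]=[CH:8]/OC`, and the aldehyde oxygen O6 joins C8, the carbon that carries the methoxy group. So a ring of six atoms closes in the product: C8, C3, C5, C7, C9 and O6. The pyridine ring of `[O:6]=[CH:9]Cc1cccnc1` stays attached through its methylene to C9 and is no part of that new ring.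

The step drawn here, read from left to right, is a hetero-Diels-Alder reaction of a diene with a heterodienophile.

The saddle point and the minima on both sides were optimised at B3LYP-D3(BJ)/def2-SVP in the gas phase. At that saddle point the reacting atoms form a ring of six atoms, and the shape is exo. Before I carry a barrier into a synthetic plan, I want to know which level stands behind it. How high is this saddle point above the two separated molecules? How far does that number differ from level to level? What energy separates the two sides of the step?

Unless the sentence names something else, read every energy as electronic energy at B3LYP-D3(BJ)/def2-SVP in the gas phase and every barrier as measured from the separated molecules.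

The geometry's own level gives this step a 12.2 kcal/mol barrier at B3LYP-D3(BJ)/def2-SVP in the gas phase, in electronic energy, above the separated molecules. A single point on those same structures, the first of five, gives a 21.0 kcal/mol barrier at B3LYP/6-31G(d)//B3LYP-D3(BJ)/def2-SVP in the gas phase, in electronic energy, above the separated molecules. The second yields a 16.3 kcal/mol barrier at B3LYP-D3(BJ)/def2-TZVP//B3LYP-D3(BJ)/def2-SVP in the gas phase, in electronic energy, above the separated molecules. The third returns a 16.6 kcal/mol barrier at M06-2X/6-311+G(d,p)//B3LYP-D3(BJ)/def2-SVP in the gas phase, in electronic energy, above the separated molecules. The fourth comes to a 17.5 kcal/mol barrier at ωB97M-V/def2-TZVP//B3LYP-D3(BJ)/def2-SVP in the gas phase, in electronic energy, above the separated molecules. The fifth assigns the step a 17.0 kcal/mol barrier at ωB97X-D/6-311+G(d,p)//B3LYP-D3(BJ)/def2-SVP in the gas phase, in electronic energy, above the separated molecules.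

Now the other end of the path, the product against the starting molecules. The geometry's own level gives a -31.1 kcal/mol reaction energy at B3LYP-D3(BJ)/def2-SVP in the gas phase, in electronic energy, between the separate, relaxed molecules of the two sides. The rest come in the same order. The first single point has a -23.9 kcal/mol reaction energy at B3LYP/6-31G(d)//B3LYP-D3(BJ)/def2-SVP in the gas phase, in electronic energy, between the separate, relaxed molecules of the two sides. The second has a -24.4 kcal/mol reaction energy at B3LYP-D3(BJ)/def2-TZVP//B3LYP-D3(BJ)/def2-SVP in the gas phase, in electronic energy, between the separate, relaxed molecules of the two sides. The third arrives at a -34.2 kcal/mol reaction energy at M06-2X/6-311+G(d,p)//B3LYP-D3(BJ)/def2-SVP in the gas phase, in electronic energy, between the separate, relaxed molecules of the two sides. The fourth arrives at a -33.6 kcal/mol reaction energy at ωB97M-V/def2-TZVP//B3LYP-D3(BJ)/def2-SVP in the gas phase, in electronic energy, between the separate, relaxed molecules of the two sides. The fifth gives a -32.5 kcal/mol reaction energy at ωB97X-D/6-311+G(d,p)//B3LYP-D3(BJ)/def2-SVP in the gas phase, in electronic energy, between the separate, relaxed molecules of the two sides.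

Back to the saddle point, again in the same order. For the first single point, with B3LYP-D3(BJ)/def2-SVP as the reference, B3LYP/6-31G(d)//B3LYP-D3(BJ)/def2-SVP gives a barrier, counted from the separated molecules, that is 8.8 kcal/mol higher, in electronic energy in the gas phase. For the second, with B3LYP-D3(BJ)/def2-SVP as the reference, B3LYP-D3(BJ)/def2-TZVP//B3LYP-D3(BJ)/def2-SVP gives a barrier, counted from the separated molecules, that is 4.1 kcal/mol higher, in electronic energy in the gas phase. For the third, with B3LYP-D3(BJ)/def2-SVP as the reference, M06-2X/6-311+G(d,p)//B3LYP-D3(BJ)/def2-SVP gives a barrier, counted from the separated molecules, that is 4.4 kcal/mol higher, in electronic energy in the gas phase. For the fourth, with B3LYP-D3(BJ)/def2-SVP as the reference, ωB97M-V/def2-TZVP//B3LYP-D3(BJ)/def2-SVP gives a barrier, counted from the separated molecules, that is 5.3 kcal/mol higher, in electronic energy in the gas phase. For the fifth, with B3LYP-D3(BJ)/def2-SVP as the reference, ωB97X-D/6-311+G(d,p)//B3LYP-D3(BJ)/def2-SVP gives a barrier, counted from the separated molecules, that is 4.8 kcal/mol higher, in electronic energy in the gas phase.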